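Here is all you get, the structures and nothing else: `N#CC[N:5]=[N+:2]=[N-:3].C[C:9]#[C:8]c1cccc(C#N)c1>>C[c:9]1[n:5](CC#N)[n:2][n:3][c:8]1-c1cccc(C#N)c1`. The step drawn here, read from left to right, is a 1,3-dipolar cycloaddition of an azide to an alkyne. Partner A is `N#CC[N:5]=[N+:2]=[N-:3]`, which bears N2, N3 and N5, and partner B is `C[C:9]#[C:8]c1cccc(C#N)c1`, which bears C8 and C9.

What strikes you at the start? The forecaster thought the alkyne internal and unactivated. It also thought neither partner strongly polarised, and it expected an ordinary orbital gap between them. The forecaster reasoned that distortion would then set the barrier, the price of bending the linear azide and the linear alkyne into the ring geometry.

Now read the drawing with me. N5 carries the cyanomethyl group, N2 stands in the middle of the azide, and N3 is its free end. On the alkyne, C9 carries a methyl group, and C8 carries a phenyl ring with a cyano group in the meta position. N5-C9 and N3-C8 are the two bonds that form. The product as drawn has a five-membered ring. Both cyano groups are drawn the same on the two sides of the arrow, so you can leave them out of the bond count.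

What did the forecaster make of those substituents? The forecaster reasoned that both ends of the alkyne would have to bend back at a cost. It thought the aryl ring would add a further cost in lost conjugation. The forecaster inferred a barrier from those costs.

And the lengths at the saddle point? The forecaster reasoned that the aryl ring would stabilise partial positive charge or radical character at C8. It expected the bond from N3 to C8 to be somewhat more advanced, and it expected N5-C9 to trail slightly. The forecaster guessed a length for each bond on those lines. The forecaster pictured a ring that would be only partly closed, and it judged the transition state to be central.

Now open the calculation. The saddle point it locates carries a single imaginary frequency of 385i cm-1. Take the bond at the methyl end of the alkyne, where the optimised structure has N5-C9 measuring 2.22 Å at the transition state. The forecast of 2.30 Å for N5-C9 was 0.08 Å too long, which counts as a hit.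

Now the bond at the aryl end, where the computed geometry has N3-C8 measuring 2.21 Å. The forecast of 2.15 Å for N3-C8 was 0.06 Å too short, which counts as a hit.

How far do those two bonds still have to travel? Look along the path and you find N5-C9 measuring 1.37 Å at the product end of the path and N3-C8 measuring 1.37 Å.

Lengths are one measure, and bond orders give you another. The charges are IAO charges and the bond orders are of Wiberg's kind, in the IAO basis, at B3LYP-D3(BJ)/def2-SVP. The saddle point shows an N5-C9 bond order of 0.25 at the transition state and an N3-C8 bond order of 0.28. What of N2-N3 and C9-C8, the multiple bonds of the two partners? There you read an N2-N3 bond order of 2.15 and a C9-C8 bond order of 2.42. Put the two forming bonds on one scale next. The two forming bonds have made 21% of their change in bond order on average. The blind forecast that the transition state would be central does not hold: this is an early transition state.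

Turn now from geometry to energy, and note the convention before any figure appears. Unless the sentence names something else, read every energy as electronic energy with zero-point energy at ωB97M-V/def2-TZVP on geometries from B3LYP-D3(BJ)/def2-SVP in the gas phase and every barrier as measured from the complex of the two partners.

Begin with the frontier orbitals of the two partners. The gap from the HOMO of partner B to the LUMO of partner A at B3LYP-D3(BJ)/def2-SVP, 5.2 eV, is smaller than the gap from the HOMO of partner A to the LUMO of partner B at B3LYP-D3(BJ)/def2-SVP, 6.1 eV.

Where does the path end? It ends with a -63.9 kcal/mol reaction energy at ωB97M-V/def2-TZVP//B3LYP-D3(BJ)/def2-SVP in the gas phase, in electronic energy with zero-point energy, between the minima at the two ends of the path.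

What does it cost to bend the two partners, and what do they pay back to each other? The 18.2 kcal/mol of electronic energy to distort partner A, the 10.7 kcal/mol of electronic energy to distort partner B and the electronic interaction energy of -14.1 kcal/mol between them add up to the barrier of 14.8 kcal/mol in electronic energy above the separated molecules at B3LYP-D3(BJ)/def2-SVP in the gas phase.

One figure remains, the climb from the complex. The calculation gives a 25.6 kcal/mol barrier at ωB97M-V/def2-TZVP//B3LYP-D3(BJ)/def2-SVP in the gas phase, in electronic energy with zero-point energy, above the complex of the two partners. The blind forecast of 25.0 kcal/mol for the barrier in electronic energy with zero-point energy above the complex of the two partners at ωB97M-V/def2-TZVP//B3LYP-D3(BJ)/def2-SVP in the gas phase was 0.6 kcal/mol too low, which counts as a hit.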